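`C1CC1[C:4]([CH:8]=[CH2:5])=[CH2:2].O=C[C:3](Br)=[CH2:6]`

The ring of six atoms in which the bonds change runs C2, C4, C8, C5, C6, C3 and back to C2, and the transition state that contains it is endo, with the aldehyde's carbonyl group s-cis to the C6-C3 double bond. Four of these atoms belong to the diene `C1CC1[C:4]([CH:8]=[CH2:5])=[CH2:2]`, a butadiene whose carbon chain reads C2, C4, C8, C5: C2 and C5 are its two methylene ends, C4 and C8 its inner carbons. C8 carries one hydrogen, and C4 carries a cyclopropyl group. The other two atoms belong to `O=C[C:3](Br)=[CH2:6]`, a propenal with bromine on the carbon next to the aldehyde group. Its carbon-carbon double bond joins C6, a methylene end, to C3, and C3 carries both the bromine atom and the aldehyde group. In the same step C5-C6 and C2-C3 form as new bonds, C8-C4 rises to a double bond, and C5-C8, C4-C2 and C6-C3 each drop to a single bond. No bond of the cyclopropyl ring or of the aldehyde group changes. The product is the substituted cyclohexene `O=C[C@:3]1(Br)[CH2:2][C:4](C2CC2)=[CH:8][CH2:5][CH2:6]1`, whose ring carbons, in order, are C3, C2, C4, C8, C5, C6. C3 is now a quaternary centre: it holds the bromine atom and the aldehyde group, with C2 and C6 as its ring neighbours. C2, C5 and C6 are ring methylene groups. The ring's one double bond joins C4, which bears the cyclopropyl group, to C8, which keeps its hydrogen. C2 stands between the carbon with the bromine atom and the carbon with the cyclopropyl group. A card of this reaction's class is counted over 43 reactions that we have computed ourselves, each with a path that joins its two ends; each is, as drawn, a Diels-Alder reaction; all of them are computed here along the path that puts the dienophile's carbonyl, cyano or nitro group endo (under the diene, towards its two inner carbons) and places the carbon that bears it 1,3 to the diene's substituted carbon on the new ring, and pair a 2-substituted open-chain diene with a 1,1-disubstituted alkene. Energies are electronic energies at ωB97M-V/def2-TZVP//B3LYP-D3(BJ)/def2-SVP in the gas phase; a barrier counts from the separated molecules. The card's median barrier is 16.9 kcal/mol, and eight of ten of its barriers lie between 14.4 kcal/mol and 19.2 kcal/mol. How far such an estimate carries, the members show: left out in turn and given the median of the others, they are missed by 1.6 kcal/mol on the mean; for 63% of them the estimate lies within two kcal/mol. For this reaction the estimate, the median of the other members, is 17.0 kcal/mol. Calculated, the barrier is 14.7 kcal/mol. That lies inside the span of the card's middle eight tenths. The estimate missed by 2.3 kcal/mol, too high; that is larger than the card's mean error of 1.6 kcal/mol. At the saddle point, for C5-C6 the card's middle eight tenths run from 1.98 Å to 2.11 Å, the card's estimate is 2.04 Å, the calculated length 2.03 Å; for C2-C3 the card's middle eight tenths run from 2.44 Å to 2.68 Å, the card's estimate is 2.54 Å, the calculated length 2.65 Å. By how far its bonds have changed, this is an early transition state.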